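For the step `C[C:8]#[C:6][C@@H:3](Cc1ccccc1)[O:9][CH:7]=[CH2:2]>>C[C:8]([CH2:2][CH:7]=[O:9])=[C:6]=[CH:3]Cc1ccccc1`, which number do I quote as "the barrier"?

Begin with the bonds that have to change: C2-C8 forms and O9-C3 breaks. Read the reactant as a chain of six atoms, C2, C7, O9, C3, C6, C8. C2 and C7 are the two carbons of the vinyl group on O9. C3 carries a hydrogen and the benzyl group, and C6 and C8 are the alkyne carbons, with a methyl group on C8. The two ends of that chain, C2 and C8, are the atoms that join. In the same step, C7-O9 rises to a double bond and C3-C6 rises to a double bond. C2-C7 drops to a single bond, and C6-C8 goes from triple to double. The product has an aldehyde group at C7 and an allene across C8, C6 and C3. At the transition state the reacting atoms form a ring of six atoms.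

The step drawn here, read from left to right, is a propargyl Claisen-type [3,3]-sigmatropic rearrangement to an allene. In the computed transition state, the group on the carbon losing its bond to oxygen is pseudo-equatorial: seen along the breaking bond, it lies farther than that carbon's hydrogen from the carbon beyond the oxygen; the pseudo-axial arrangement was not computed, so this barrier is that of the pseudo-equatorial arrangement alone and is not shown to be the reaction's lowest.

Now to your question. How high is this saddle point above the reactant? And what happens to that height when the kind of energy changes? One saddle point can carry several correct numbers, each of them counting something different. For this step, barriers are counted from the minimum at the reactant end of the path; unless something else is named they are given in electronic energy, in the gas phase, at ωB97M-V/def2-TZVP//B3LYP-D3(BJ)/def2-SVP.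

Start with the bare electronic energy: the step carries a barrier in electronic energy above the minimum at the reactant end of the path at ωB97M-V/def2-TZVP//B3LYP-D3(BJ)/def2-SVP in the gas phase that comes to 29.8 kcal/mol. Zero-point energy comes next, and the step then carries a barrier in electronic energy with zero-point energy above the minimum at the reactant end of the path at ωB97M-V/def2-TZVP//B3LYP-D3(BJ)/def2-SVP in the gas phase that comes to 28.7 kcal/mol. For enthalpy, the calculation places a barrier in enthalpy above the minimum at the reactant end of the path at ωB97M-V/def2-TZVP//B3LYP-D3(BJ)/def2-SVP in the gas phase that comes to 28.0 kcal/mol. The harmonic free energy brings a barrier in free energy (harmonic, 1 atm) above the minimum at the reactant end of the path at ωB97M-V/def2-TZVP//B3LYP-D3(BJ)/def2-SVP in the gas phase that comes to 30.8 kcal/mol. Treating the low modes after Grimme gives a barrier in free energy (low modes after Grimme, 1 atm) above the minimum at the reactant end of the path at ωB97M-V/def2-TZVP//B3LYP-D3(BJ)/def2-SVP in the gas phase that comes to 29.8 kcal/mol.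

One choice remains, the standard state. The standard state of a free energy for a dissolved species is the reference concentration at which that species is counted. On that footing, the harmonic treatment gives a barrier in free energy (harmonic, 1 M) above the minimum at the reactant end of the path at ωB97M-V/def2-TZVP//B3LYP-D3(BJ)/def2-SVP in the gas phase that comes to 30.8 kcal/mol. The Grimme treatment gives a barrier in free energy (low modes after Grimme, 1 M) above the minimum at the reactant end of the path at ωB97M-V/def2-TZVP//B3LYP-D3(BJ)/def2-SVP in the gas phase that comes to 29.8 kcal/mol.

So whenever you quote the barrier, name its kind of energy, its zero, its level and its medium alongside it.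

Where does the step lead? The step has a reaction energy of -19.6 kcal/mol in electronic energy between the minima at the two ends of the path at ωB97M-V/def2-TZVP//B3LYP-D3(BJ)/def2-SVP in the gas phase. The same path has a reaction energy of -21.1 kcal/mol in electronic energy between the minima at the two ends of the path at B3LYP-D3(BJ)/def2-SVP in the gas phase.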